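Picture the forecaster looking at `N[C:9](=O)[N@H+:5](O)[O-:3]` for the first time. The forecaster thought at once of a shift of the carbamoyl carbon from nitrogen to the neighbouring oxygen. You can read the frame off the drawing yourself. C9 is the carbonyl carbon; it carries an amino group and is bonded to N5. N5 bears a formal positive charge, a hydrogen, a hydroxyl group and O3, and O3 bears the formal negative charge. In the product `N[C:9](=O)[O:3][NH:5]O` both formal charges are gone. What has to happen to get there? C9-O3 forms and N5-C9 breaks, and the three reacting atoms make a ring of three at the transition state.

How did the reasoning go from there? The forecaster reasoned that the negatively charged oxygen, sitting next to the carbonyl carbon, would be a strong nucleophile already in position. It reasoned that the carbonyl carbon should accept the oxygen readily, and that the positive nitrogen should leave easily once the oxygen bonds in. The forecaster expected the loss of charge separation to make the step release a good deal of energy. From that release and the ready-placed nucleophile, the forecaster concluded that the climb would be small and that the transition state would come early. The three-membered arrangement was expected to carry a cost, and the forecaster thought that this cost would keep the climb from vanishing. For the geometry, the forecaster pictured a carbon-oxygen contact that would still be long and a nitrogen-carbon bond that would be stretched a little beyond its normal length.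

Now turn to the calculation, and begin with the geometry. The starting minimum has an N5-C9 distance of 1.55 Å at the reactant end of the path. At the saddle point the calculation gives 1.67 Å for C9-O3 and 1.53 Å for N5-C9 at the transition state. For the new bond you also want the end of the journey, and there the calculation gives a C9-O3 distance of 1.36 Å at the product end of the path.

How far has each bond changed at the saddle point? A convention comes before the answer: charges are IAO charges and bond orders are Wiberg bond orders in the IAO basis, at B3LYP-D3(BJ)/def2-SVP. With that settled, C9-O3 stands at 45% of its change in bond order at the transition state, and N5-C9 stands at 12% of its change in bond order. The calculation also finds that on average the two forming and breaking bonds stand at 28% of their change in bond order. As for the sequence, along the path N5-C9 lags behind C9-O3. Which motion carries the molecule over the top? The vibrational analysis gives a single imaginary frequency of 394i cm-1, and in it C9-O3 makes up 83% of the stretching of the two forming and breaking bonds in the imaginary mode. Is there any stop along the way? According to the calculation, the path has a single stage.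

And the charges on the oxygen that does the attacking? The calculation gives a charge of -0.57 e on O3 at the reactant end of the path and a charge of -0.47 e on O3 at the transition state.

Only now do you need energies, so take the convention with you: energies are given in electronic energy at ωB97M-V/def2-TZVP//B3LYP-D3(BJ)/def2-SVP in the gas phase, unless something else is named, and a barrier is counted from the minimum at the reactant end of the path. The calculation gives a reaction energy of -19.5 kcal/mol in electronic energy between the minima at the two ends of the path at ωB97M-V/def2-TZVP//B3LYP-D3(BJ)/def2-SVP in the gas phase. For the climb it gives a barrier of 21.0 kcal/mol in electronic energy above the minimum at the reactant end of the path at ωB97M-V/def2-TZVP//B3LYP-D3(BJ)/def2-SVP in the gas phase.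

That leaves the four guesses, one at a time. On the height of the climb, the blind forecast of 14.0 kcal/mol for the barrier in electronic energy above the minimum at the reactant end of the path at ωB97M-V/def2-TZVP//B3LYP-D3(BJ)/def2-SVP in the gas phase came out 7.0 kcal/mol too low. On the place of the saddle point along the path, the blind forecast that the transition state would be early holds: the saddle point is early. On the forming bond, the blind forecast of 1.95 Å for C9-O3 at the transition state came out 0.28 Å too long. On the breaking bond, the forecast of 1.65 Å for N5-C9 came out 0.12 Å too long, which counts as a hit.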